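Read as drawn, the furan `Br[c:7]1[cH:1][cH:6][cH:2]o1` carries a bromine on C7, next to the ring oxygen, while the other carbon beside that oxygen, C2, bears only hydrogen. In the acrylate `[CH2:8]=[C:5](Br)C(=O)OC`, C5 holds both a bromine and the methyl ester group, and C8 is an unsubstituted methylene end. In the product `COC(=O)[C@:5]1(Br)[CH2:8][C@@H:2]2[CH:6]=[CH:1][C@@:7]1(Br)O2` an oxygen bridge joins C7 and C2. C7-C5 forms and C2-C8 forms. C7-C1 drops to a single bond, C6-C2 drops to a single bond, C5-C8 drops to a single bond, and C1-C6 rises to a double bond. The reacting atoms form a ring of six atoms at the transition state, which is endo, with the ester carbonyl group s-cis to the reacting C5-C8 double bond.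

From the structures alone, the forecaster reasoned that two bromines and an ester gathered around one of the new bonds should make the climb harder than for an unsubstituted pairing. It reasoned that the bromine on the furan would also dampen the diene by pulling electron density away. The forecaster thought that the ester on the alkene would give part of this back. For the reaction energy, the forecaster argued that the furan would give up its ring stabilisation and that the bicyclic adduct would be a tense framework. It expected a fully substituted carbon beside a brominated bridgehead to cost further energy, so that the release of energy should stay limited.

Before any value is quoted a convention is needed: energies are given in electronic energy at ωB97M-V/def2-TZVP//B3LYP-D3(BJ)/def2-SVP in the gas phase, unless something else is named, and a barrier is counted from the separated molecules. For this saddle point the calculation finds a barrier in electronic energy above the separated molecules at ωB97M-V/def2-TZVP//B3LYP-D3(BJ)/def2-SVP in the gas phase that comes to 17.9 kcal/mol. On the height of the climb, the blind forecast of 22.0 kcal/mol for the barrier in electronic energy above the separated molecules at ωB97M-V/def2-TZVP//B3LYP-D3(BJ)/def2-SVP in the gas phase was 4.1 kcal/mol too high. The blind forecast of -12.0 kcal/mol for the reaction energy in electronic energy between the separate, relaxed molecules of the two sides at ωB97M-V/def2-TZVP//B3LYP-D3(BJ)/def2-SVP in the gas phase was 3.7 kcal/mol too high.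

The same saddle point can be quoted in other kinds of energy. As the next kind, going from electronic energy to electronic energy with zero-point energy at B3LYP-D3(BJ)/def2-SVP in the gas phase raises the barrier, counted from the separated molecules, by 1.1 kcal/mol. For the enthalpy, going from electronic energy to enthalpy at B3LYP-D3(BJ)/def2-SVP in the gas phase moves the barrier, counted from the separated molecules, by 0.7 kcal/mol, which counts as about the same. The free energy is a different matter, and the computed result is a barrier in free energy (harmonic, 1 atm) above the separated molecules at ωB97M-V/def2-TZVP//B3LYP-D3(BJ)/def2-SVP in the gas phase that comes to 32.5 kcal/mol. With the low modes treated after Grimme, going from electronic energy to free energy (low modes after Grimme, 1 atm) at B3LYP-D3(BJ)/def2-SVP in the gas phase raises the barrier, counted from the separated molecules, by 15.4 kcal/mol. The standard state of a free energy fixes the reference concentration or pressure at which every species is counted, and for dissolved species the usual choice is one mole per litre. At that standard state, the harmonic treatment yields a barrier in free energy (harmonic, 1 M) above the separated molecules at ωB97M-V/def2-TZVP//B3LYP-D3(BJ)/def2-SVP in the gas phase that comes to 30.6 kcal/mol.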